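The step as drawn: `C=[CH:2][O:9][C:1](=C)[N:6](N)O>>C=[C:1]=[O:9].C=[CH:2][N:6](N)O`. The forecaster pictured a four-centre shift at first sight. N6 would walk from C1 to C2, and O9 would let go of C2 and end up doubled to C1.

I check that against the drawing. On the left, O9 links C2 to C1. C1 also carries N6 and a methylene end through a double bond. N6 bears an amino group and a hydroxy group. On the right, N6 sits on C2 in `C=[CH:2][N:6](N)O`, and C1 and O9 stand in the ketene `C=[C:1]=[O:9]`. I write the changes down. N6-C2 forms. C2-O9 breaks. N6-C1 breaks. C1-O9 rises to a double bond. The reacting atoms N6, C1, O9 and C2 make a ring of four atoms at the transition state.

Now I follow the forecaster's reasoning through to its guesses. The forecaster reasoned that a ring this small would offer the electrons no easy route. It reasoned that two sigma bonds would break while one sigma and one pi bond would form across a square array. The forecaster judged such a shift thermally forbidden in the suprafacial sense. It thought the push of the nitrogen lone pair toward C2 would help only modestly, since that carbon should be a poor electrophile. The forecaster assumed that the hydroxy and amino groups would make N6 a poorer donor and a better leaving group. That should ease the scission of N6-C1, and it should weaken the attack on C2. The forecaster judged the products less stable than the reactant, so the step should run uphill. The forecaster inferred that the transition state should sit closer to the products. Both C2-O9 and N6-C1 should be stretched well beyond their equilibrium lengths there. The forecaster guessed a figure for the barrier and a length for each of those two bonds. The forecaster concluded that the transition state would be late.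

I turn to the calculation and take one item at a time. The saddle point comes with a single imaginary frequency of 514i cm-1. The path has a single stage.

The height is my next question. The level is ωB97M-V/def2-TZVP//B3LYP-D3(BJ)/def2-SVP in the gas phase and the energies are given in electronic energy, unless something else is named; a barrier is counted from the minimum at the reactant end of the path. The step comes with a reaction energy in electronic energy between the minima at the two ends of the path at ωB97M-V/def2-TZVP//B3LYP-D3(BJ)/def2-SVP in the gas phase that comes to 2.3 kcal/mol. The climb comes out as a 46.3 kcal/mol barrier in electronic energy above the minimum at the reactant end of the path at ωB97M-V/def2-TZVP//B3LYP-D3(BJ)/def2-SVP in the gas phase. The blind forecast of 48.0 kcal/mol for the barrier in electronic energy above the minimum at the reactant end of the path at ωB97M-V/def2-TZVP//B3LYP-D3(BJ)/def2-SVP in the gas phase came out 1.7 kcal/mol too high, which counts as a hit.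

Now the carbon-oxygen bond that breaks. The optimised structures have C2-O9 at 1.37 Å at the reactant end of the path and C2-O9 at 1.77 Å at the transition state. The forecast of 2.00 Å for C2-O9 came out 0.23 Å too long.

I move to the nitrogen-carbon bond that breaks. Here the calculation has N6-C1 at 1.42 Å at the reactant end of the path and N6-C1 at 1.49 Å at the transition state. The forecast of 1.95 Å for N6-C1 came out 0.46 Å too long.

Then the bond that forms. I note N6-C2 at 1.63 Å and N6-C2 at 1.40 Å at the product end of the path.

How far has each bond come? Charges are IAO charges and bond orders are Wiberg bond orders in the IAO basis, at B3LYP-D3(BJ)/def2-SVP. The bond order of N6-C1 at the transition state, 0.86, is larger than that of C2-O9, 0.49. Beside these I put N6-C2 with a bond order of 0.72 at the transition state and C1-O9 with a bond order of 1.23. N6-C2 stands at 65% of its change in bond order. C2-O9 stands at 52% of its change in bond order. N6-C1 stands at 17% of its change in bond order. Along the path N6-C1 lags behind C2-O9, and along the path N6-C2 changes before N6-C1.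

I look at the motion over the barrier. C2-O9 makes up 79% of the stretching of the three forming and breaking bonds in the imaginary mode. N6-C2 makes up 17% of the stretching of the three forming and breaking bonds in the imaginary mode. N6-C1 makes up 4% of the stretching of the three forming and breaking bonds in the imaginary mode.

Charges come next. The oxygen carries O9 with a charge of -0.30 e at the reactant end of the path and O9 with a charge of -0.44 e at the transition state. The nitrogen carries N6 with a charge of 0.00 e at the reactant end of the path and N6 with a charge of 0.24 e at the transition state.

I put the three bonds on one scale. On average the three forming and breaking bonds stand at 45% of their change in bond order. The blind forecast that the transition state would be late does not hold: this is a central transition state.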